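Which groups stand on or next to the reacting atoms of `O=c1o[cH:2][cH:1][cH:8][cH:5]1.NC(=O)[CH:9]=[CH2:7]>>NC(=O)[C@@H:9]1[C@@H:2]2OC(=O)[C@@H:5]([CH:8]=[CH:1]2)[CH2:7]1`?

The step drawn here, read from left to right, is a Diels-Alder reaction of a 2-pyrone with an alkene.

The left side holds two molecules. The pyrone is a carbon ring closed by a ring oxygen, with a carbonyl group on the carbon beside that oxygen. In this ring, C2 carries the ring oxygen and C5 is bonded to the carbonyl carbon. C1 and C8 lie between them, and each of these four carbons bears one hydrogen. In the alkene, C9 carries the amide group and one hydrogen, and C7 is a methylene end.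

Which bonds are new on the product side? Two bonds form: C5-C7 and C2-C9.

Which bonds are gone? No bond breaks. C1-C2 drops to a single bond, as do C5-C8 and C7-C9, while C8-C1 rises to a double bond.

What stands on the right side? The product is one bridged bicyclic molecule. C2 and C5 are its bridgeheads, and three bridges link them: the ring oxygen with the carbonyl carbon, the pair C1 and C8, and the pair C7 and C9.

The comparison is of electronic energies in the gas phase; each reaction energy is taken between the separate, relaxed molecules of the two sides; one set of geometries, optimised at B3LYP-D3(BJ)/def2-SVP, serves both levels.

The reaction energy of this step is -26.9 kcal/mol at B3LYP-D3(BJ)/def2-SVP, -30.9 kcal/mol at ωB97M-V/def2-TZVP: a shift of -4.0 kcal/mol.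

Within the class, over 317 counted steps, the shift has its median at -5.2 kcal/mol; -6.4 kcal/mol to -4.2 kcal/mol holds eight of ten; this step is among those counted and lies over that span.

As to a further step of the class, its reaction energy at B3LYP-D3(BJ)/def2-SVP less 5.2 kcal/mol stands for the one at ωB97M-V/def2-TZVP, allowing 1.2 kcal/mol (how far that span reaches from its median); such a margin covers the move from one level to the other and says nothing of the error left at the second.

Worked on this step, -26.9 kcal/mol less 5.2 kcal/mol makes -32.1 kcal/mol, where ωB97M-V/def2-TZVP gives -30.9 kcal/mol, a gap of 1.2 kcal/mol, inside the margin; since the margin is the span's longer side, a step beyond the end nearer the median can still lie inside it.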